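What the forecaster could see was the pair of drawn structures, the list of bonds that change, and the method; what it could not see was any energy, length or bond order. The reactant `[H]/[N:6]=[C:1](/OC[CH:3]=[O:2])[CH3:9]` carries an imine nitrogen N6 doubly bonded to C1, a methyl carbon C9 on C1, and an aldehyde group, C3 and O2, joined to C1 through an oxygen and a methylene link. The product `C1O[C:1](=[CH2:9])[NH:6][O:2][CH2:3]1` is a six-membered ring as drawn, with a methylene group outside it. Reading one structure against the other, C3-H9 forms, N6-O2 forms and C9-H9 breaks. C9-C1 rises to a double bond, while C1-N6 drops to a single bond and C3-O2 drops to a single bond. At the saddle point the reacting atoms form a ring of six.

The forecaster pictured a cyclic transfer in which H9 would pass from C9 to C3 while N6 would bond to O2. The forecaster reasoned that the step should be hard on three counts. It mistakenly thought that nothing near C9 would help to release H9, though the adjacent C1-N6 double bond does activate that hydrogen. It reasoned that C3 would have to give up a strong pi bond to O2. The forecaster judged that the new link from N6 to O2 would be a weak one, and that the product would not repay the cost. The forecaster concluded that the transition state should lie toward the product side, that is, late. A barrier above that of an ordinary reaction of this type was expected. At the saddle point the forecaster expected H9 to sit roughly between the two carbons, somewhat toward C3, with C9-H9 stretched accordingly. The closure between N6 and O2 was expected to have come a good way by then.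

The discussion now turns to the computed saddle point, beginning with geometry. For the hydrogen that leaves, the path starts with C9-H9 at 1.10 Å at the reactant end of the path, and the optimised saddle point has C9-H9 at 1.82 Å at the transition state. The forecast of 1.40 Å for C9-H9 is 0.42 Å shorter than the calculated value. At the receiving carbon the same structure has C3-H9 at 1.21 Å, to be set against C3-H9 at 1.11 Å at the product end of the path. The ring-closing contact is the other length at issue: the saddle point shows N6-O2 at 2.08 Å at the transition state, and the ring ends with N6-O2 at 1.42 Å at the product end of the path. On this distance, the blind forecast of 1.85 Å for N6-O2 at the transition state is 0.23 Å shorter than the calculated value.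

Lengths alone do not say how much bonding has changed hands. For what follows, the charges are IAO charges and the bond orders are of Wiberg's kind, in the IAO basis, at B3LYP-D3(BJ)/def2-SVP. In these terms C9-H9 has made 81% of its change in bond order at the transition state, and C3-H9 has made 75% of its change in bond order. For the closure of the ring, N6-O2 has made 41% of its change in bond order. As to sequence, along the path C9-H9 and C3-H9 change together, and along the path C9-H9 changes before N6-O2. Along the path the bonds change in one stage. For the three bonds that only change their order, the saddle point shows a C9-C1 bond order of 1.41 at the transition state, a C1-N6 bond order of 1.47 and a C3-O2 bond order of 1.27. On average the three forming and breaking bonds stand at 65% of their change in bond order. Regarding the place of the saddle point on the path: the blind forecast that the transition state would be late holds: the transition state is late.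

The energies remain. A convention is needed at this point: unless something else is named, an energy here is an electronic energy at ωB97M-V/def2-TZVP on geometries from B3LYP-D3(BJ)/def2-SVP in the gas phase, and a barrier is counted from the minimum at the reactant end of the path. For the step from open chain to ring, the calculation gives a reaction energy in electronic energy between the minima at the two ends of the path at ωB97M-V/def2-TZVP//B3LYP-D3(BJ)/def2-SVP in the gas phase that comes to 44.0 kcal/mol. The height of the saddle point was evaluated with three functionals. On the same geometries one finds a barrier of 84.4 kcal/mol in electronic energy above the minimum at the reactant end of the path at B3LYP-D3(BJ)/def2-SVP in the gas phase. A second functional yields a barrier of 93.8 kcal/mol in electronic energy above the minimum at the reactant end of the path at M06-2X/def2-TZVP//B3LYP-D3(BJ)/def2-SVP in the gas phase. The reference method returns a barrier of 91.9 kcal/mol in electronic energy above the minimum at the reactant end of the path at ωB97M-V/def2-TZVP//B3LYP-D3(BJ)/def2-SVP in the gas phase. Set against that value, the blind forecast of 48.0 kcal/mol for the barrier in electronic energy above the minimum at the reactant end of the path at ωB97M-V/def2-TZVP//B3LYP-D3(BJ)/def2-SVP in the gas phase lies 43.9 kcal/mol under the calculated value.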